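`COC(OC)[C:7]#[N+:9][N-:3][C:4](OC)=[CH2:8]`

Start with the bonds, everyone: C7-C8 has to be made, and as drawn no bond has to be broken outright, in the reaction `COC(OC)[C:7]#[N+:9][N-:3][C:4](OC)=[CH2:8]>>COC(OC)[C:7]1=[N:9][N:3]=[C:4](OC)[CH2:8]1`.

Read the left side with me, and keep your pencil on the drawing. C7 carries the carbon with its two methoxy groups and is joined by a triple bond to N9, which bears the positive formal charge. N9 is bonded to N3, which bears the negative formal charge. N3 is bonded to C4, and C4 carries a methoxy group and a double bond to the methylene end, C8.

Now the right side. You see a ring of five atoms, and the formal charges are gone. C4 keeps its methoxy group, and C7 keeps the carbon with the two methoxy groups.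

What else has to change on the drawing? N3-C4 rises to a double bond. C4-C8 drops to a single bond. C7-N9 is drawn triple on the left and double on the right. N3-N9 is drawn single on both sides. C7 and C8 stand at the two ends of the chain C7, N9, N3, C4, C8, so the new bond closes it.

As drawn, from left to right, this step is a 1,5-electrocyclisation of an N-vinyl nitrile imine.

You have the drawing; now you need numbers, and two conventions go with them. What follows is electronic energy at B3LYP-D3(BJ)/def2-SVP in the gas phase, with each barrier counted from the minimum at the reactant end of the path, wherever nothing else is named. The bond orders are of Wiberg's kind, in the IAO basis.

So, where does the transition state lie? The transition state lies at 27% of the stretch of the path in which the bonds change. Look at C7-C8 there: once 27% of the stretch of the path in which the bonds change lies behind, the electronic energy at B3LYP-D3(BJ)/def2-SVP in the gas phase has come to 12.4 kcal/mol above the minimum at the reactant end of the path; C7-C8 measures 2.49 Å (bond order 0.29).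

And how high is the barrier? The calculation gives a barrier of 12.4 kcal/mol at B3LYP-D3(BJ)/def2-SVP in the gas phase, in electronic energy, above the minimum at the reactant end of the path. Beside it stands a barrier of 10.5 kcal/mol at ωB97M-V/def2-TZVP//B3LYP-D3(BJ)/def2-SVP in the gas phase, in electronic energy, above the minimum at the reactant end of the path.

How far has the forming bond C7-C8 come at the transition state? At the transition state the forming bond stands at 23% of its change in bond order; under 40% counts as early and over 60% as late, so it is early; the per cent of the stretch measures something else, the place on the way.

And where does C7-C8 reach the midpoint of its change? C7-C8 reaches half of its change at 49% of the stretch of the path in which the bonds change. The path runs in one stage.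

Then look at C7-C8 once more: once 74% of the stretch of the path in which the bonds change lies behind, the electronic energy at B3LYP-D3(BJ)/def2-SVP in the gas phase has come to 9.1 kcal/mol below the minimum at the reactant end of the path; C7-C8 measures 1.93 Å (bond order 0.81).

The path goes on beyond the point at 74% of that stretch: the energy there is still 37.2 kcal/mol above the minimum at the product end of the path. For the step you have a -46.3 kcal/mol reaction energy at B3LYP-D3(BJ)/def2-SVP in the gas phase, in electronic energy, between the minima at the two ends of the path. With the geometries unchanged, a better level, ωB97M-V/def2-TZVP, gives this step a reaction energy of -57.6 kcal/mol.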